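Student: When someone quotes the barrier for furan adding to this nitroalkene, which number do they mean?

Tutor: Begin with the drawn structures. The diene `[cH:2]1[cH:8][cH:6]o[cH:5]1` is a five-membered ring in which the oxygen is joined to both C6 and C5, with C8 and C2 between them. In `O=[N+]([O-])/[CH:3]=[CH:9]/C1CC1` the double bond C3-C9 carries a nitro group on C3 and a cyclopropyl ring on C9. C6-C3 forms and C5-C9 forms, so the oxygen ends up as a bridge in `O=[N+]([O-])[C@@H:3]1[C@@H:9](C2CC2)[C@@H:5]2[CH:2]=[CH:8][C@H:6]1O2`. C6-C8 drops to a single bond, C2-C5 drops to a single bond, C3-C9 drops to a single bond, and C8-C2 rises to a double bond. The reacting atoms make a ring of six at the transition state, and the path is the endo one.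

A forecaster who saw only these structures gave its view. The forecaster reasoned that the nitro group makes the alkene a good match for furan. It expected the cyclopropyl group to add only a small cost. The forecaster thought that furan would be sluggish, since the diene should have to give up the stabilisation of its ring. It also judged that a single activating group on the alkene should leave the climb above that of an open-chain diene. For the reaction energy, the forecaster argued that the same lost stabilisation and the bicyclic frame should eat into the gain from the two new single bonds.

Now a convention is needed: energies are given in electronic energy at ωB97M-V/def2-TZVP//B3LYP-D3(BJ)/def2-SVP in the gas phase, unless something else is named, and a barrier is counted from the separated molecules. For this saddle point the calculation finds a barrier in electronic energy above the separated molecules at ωB97M-V/def2-TZVP//B3LYP-D3(BJ)/def2-SVP in the gas phase that comes to 18.7 kcal/mol. On that climb, the blind forecast of 18.0 kcal/mol for the barrier in electronic energy above the separated molecules at ωB97M-V/def2-TZVP//B3LYP-D3(BJ)/def2-SVP in the gas phase came out 0.7 kcal/mol too low, which counts as a hit. The product side shows a -13.6 kcal/mol reaction energy in electronic energy between the separate, relaxed molecules of the two sides at ωB97M-V/def2-TZVP//B3LYP-D3(BJ)/def2-SVP in the gas phase. The blind forecast of -11.0 kcal/mol for the reaction energy in electronic energy between the separate, relaxed molecules of the two sides at ωB97M-V/def2-TZVP//B3LYP-D3(BJ)/def2-SVP in the gas phase came out 2.6 kcal/mol too high.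

Next, the starting point of the count. The two partners can form a complex, and from there the same saddle point has a barrier in electronic energy above the complex of the two partners at ωB97M-V/def2-TZVP//B3LYP-D3(BJ)/def2-SVP in the gas phase that comes to 24.1 kcal/mol. At the level of the geometry, counted from the complex of the two partners the barrier in electronic energy at B3LYP-D3(BJ)/def2-SVP in the gas phase is 7.4 kcal/mol higher than counted from the separated molecules. One caution: in a basis of this size each partner borrows the other's basis functions once the two are close, which lowers the complex and the transition state by a few kcal/mol against the separated molecules (basis-set superposition).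

Then the level of theory, with nothing re-optimised: with the saddle point and the minima on both sides kept as optimised at B3LYP-D3(BJ)/def2-SVP, the barrier in electronic energy above the separated molecules in the gas phase comes to 15.7 kcal/mol at B3LYP-D3(BJ)/def2-SVP, 14.8 kcal/mol at B3LYP-D3(BJ)/6-31G(d), 16.2 kcal/mol at M06-2X/6-311+G(d,p), 21.1 kcal/mol at ωB97X-D/def2-TZVP and 18.7 kcal/mol at ωB97M-V/def2-TZVP. Set against the geometry's own level, in electronic energy in the gas phase, the change from B3LYP-D3(BJ)/def2-SVP to B3LYP-D3(BJ)/6-31G(d)//B3LYP-D3(BJ)/def2-SVP moves the barrier, counted from the separated molecules, by 0.9 kcal/mol, which counts as about the same. Likewise, in electronic energy in the gas phase, the change from B3LYP-D3(BJ)/def2-SVP to M06-2X/6-311+G(d,p)//B3LYP-D3(BJ)/def2-SVP moves the barrier, counted from the separated molecules, by 0.6 kcal/mol, which counts as about the same. For the remaining functional, in electronic energy in the gas phase, the change from B3LYP-D3(BJ)/def2-SVP to ωB97X-D/def2-TZVP//B3LYP-D3(BJ)/def2-SVP raises the barrier, counted from the separated molecules, by 5.5 kcal/mol.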